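`[H]/[N:4]=[C:7](C)\[C:5](O)=[CH:9]/N`

Let me find the ring before anything else. At the saddle point the reacting atoms N4, C7, C9 and C5 form a ring of four atoms. I write the step down: `[H]/[N:4]=[C:7](C)\[C:5](O)=[CH:9]/N>>C[C@:7]12[NH:4][C@@:5]1(O)[C@H:9]2N`.

Now I read the reactant, `[H]/[N:4]=[C:7](C)\[C:5](O)=[CH:9]/N`. N4 is doubly bonded to C7. C7 carries a methyl group and is joined to C5. C5 carries the hydroxyl group and is doubly bonded to C9. C9 carries the amino group. That is a chain of four atoms, N4, C7, C5, C9, with a double bond at each end.

What has to happen to reach `C[C@:7]12[NH:4][C@@:5]1(O)[C@H:9]2N`? C7-C9 forms. C5-N4 forms. That makes two new bonds. C5-C9 drops to a single bond. C7-N4 drops to a single bond. The link between C7 and C5 stays, and in the product it is shared by two small rings. One holds C7, N4 and C5. The other holds C7, C5 and C9. I count three atoms in each.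

The bookkeeping is done. Now the questions. How high is the barrier for closing both rings in the same step? What does the product cost against the open chain? And how does each answer depend on the level named with it?

I need a convention before any energy: what follows is electronic energy at B3LYP-D3(BJ)/def2-SVP in the gas phase wherever nothing else is named, with each barrier counted from the minimum at the reactant end of the path. The saddle point and the minima on both sides were optimised there, and the other levels are single points on those structures.

Barriers come next. In the calculation, keeping the structures of the saddle point and of the minima on both sides as B3LYP-D3(BJ)/def2-SVP gave them, the barrier in electronic energy above the minimum at the reactant end of the path in the gas phase is 86.2 kcal/mol at B3LYP-D3(BJ)/def2-SVP, 88.2 kcal/mol at M06-2X/def2-TZVP and 87.0 kcal/mol at ωB97M-V/def2-TZVP.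

Then the reaction energies, in the same order of levels. The geometry's own level yields a reaction energy in electronic energy between the minima at the two ends of the path at B3LYP-D3(BJ)/def2-SVP in the gas phase that comes to 53.2 kcal/mol. I go on to the next name and find a reaction energy in electronic energy between the minima at the two ends of the path at M06-2X/def2-TZVP//B3LYP-D3(BJ)/def2-SVP in the gas phase that comes to 45.6 kcal/mol. The third entry is a reaction energy in electronic energy between the minima at the two ends of the path at ωB97M-V/def2-TZVP//B3LYP-D3(BJ)/def2-SVP in the gas phase that comes to 48.0 kcal/mol.

Now the shifts of the barrier against the geometry's own level. For this saddle point, in electronic energy in the gas phase, the change from B3LYP-D3(BJ)/def2-SVP to M06-2X/def2-TZVP//B3LYP-D3(BJ)/def2-SVP raises the barrier, counted from the minimum at the reactant end of the path, by 2.0 kcal/mol. And for the remaining level, in electronic energy in the gas phase, the change from B3LYP-D3(BJ)/def2-SVP to ωB97M-V/def2-TZVP//B3LYP-D3(BJ)/def2-SVP moves the barrier, counted from the minimum at the reactant end of the path, by 0.7 kcal/mol, which counts as about the same.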